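`C1CC1[N+:7](=[CH2:4])[O-:9].C/[CH:1]=[CH:5]/C=O>>C[C@H:1]1[CH2:4][N:7](C2CC2)[O:9][C@@H:5]1C=O`

`C=CC[N+:7](=[CH2:4])[O-:9].C/[CH:1]=[CH:5]/C=O>>C=CC[N:7]1[CH2:4][C@@H:1](C)[C@H:5](C=O)[O:9]1`

The pair shown is made of two reactions of a single class: from left to right as drawn, a 1,3-dipolar cycloaddition of a nitrone to an alkene each time.

Both members start from the same alkene, in which the C1-C5 double bond carries a methyl group on C1 and a formyl group on C5. Beside it on the left-hand side stands a nitrone: in each member a methylene carbon, C4, is double-bonded to a positively charged nitrogen, N7, and N7 carries the negatively charged oxygen O9. The right-hand side of each member is one molecule, a saturated ring of five atoms running C1, C4, N7, O9, C5, and the drawing gives C1 and C5 as stereocentres. This ring holds two bonds absent from the left-hand side, C4-C1 and O9-C5. No bond between labelled atoms is lost outright: C4-N7 drops to a single bond, C1-C5 drops to a single bond, and the charges on N7 and O9 are gone. The one group that differs is the substituent on N7. In the cyclopropyl member it is a cyclopropyl group, a three-membered carbon ring attached through one ring carbon; in the allyl member it is an allyl group, attached through its methylene carbon and ending in a carbon-carbon double bond. On both sides of each reaction, that group stands directly on N7, an atom whose bonds change.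

The reaction energies compared come from the single level B3LYP-D3(BJ)/def2-SVP, for the gas phase; the structures of reactants and products were optimised once, at B3LYP-D3(BJ)/def2-SVP, and their harmonic frequencies come from that level too; for both members the reaction energy is taken between the separate, relaxed molecules of the two sides, right-hand side less left-hand side; lower means further towards the negative; at 1.0 kcal/mol or less apart, two reaction energies are too close to call; free energy is meant at 298.15 K, with each molecule as an ideal gas at 1 atm; both reactions join two molecules into one; the entropy lost with the free motion of two molecules enters only the free energy, with a plus sign.

In electronic energy the cyclopropyl member shows a reaction energy of -25.5 kcal/mol, the allyl member one of -27.4 kcal/mol; the difference comes to 1.9 kcal/mol, and the lower value belongs to the allyl member.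

The cyclopropyl member's reaction energy in free energy amounts to -8.7 kcal/mol, the allyl member's to -10.2 kcal/mol: the allyl member is lower in reaction energy by 1.5 kcal/mol.

The allyl member's reaction energy less the cyclopropyl member's equals the energy of an exchange on paper, in which the allyl member's reaction runs forwards and the cyclopropyl member's backwards.

As the kind of energy changes, the cyclopropyl member's reaction energy shifts by +16.8 kcal/mol, the allyl member's by +17.2 kcal/mol; the difference between the two changes by 0.4 kcal/mol, from -1.9 kcal/mol to -1.5 kcal/mol.

Within the class (286 counted pairs from 353 reactions), the median sizes are 17.5 kcal/mol for the shift of a reaction energy and 0.5 kcal/mol for the change of a difference; in eight pairs out of ten the change stays at 1.0 kcal/mol or less; a lower member is named in electronic energy in 195 pairs; in free energy that member stays lower in 174, gives way in none, and the call is too close in 21; this pair is part of that count.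

On a further pair from this class, the difference in electronic energy serves as the estimate in free energy, to within 1.0 kcal/mol eight times out of ten; of the 195 ranked pairs the ranking survives in 174; single reaction energies are shifted at least twice as much, 17.5 kcal/mol against 0.5 kcal/mol in the median; the counts compare one setting with the other and give no verdict on the harmonic treatment.

This pair's own difference changes by 0.4 kcal/mol between the two settings, within the rule's 1.0 kcal/mol; in electronic energy as in free energy, the lower reaction energy belongs to the allyl member.

How often such an estimate holds was counted on some computed cases of the class; for further cases it may hold less often.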